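`[H]/N=[C:1](\[C:2]#N)[C:3](=[O:4])[N:9](C)C`

Look for the bonds to make and break, N9-C2, C1-C2 and N9-C3, in this reaction: `[H]/N=[C:1](\[C:2]#N)[C:3](=[O:4])[N:9](C)C>>C[N:9](C)[C:2]#N.N=[C:1]=[C:3]=[O:4]`. In this step, as in every member of its class, a carbon-nitrogen bond forms, a carbon-carbon bond breaks, a carbon-nitrogen bond breaks and a carbon-carbon single bond becomes a double bond; the members are steps that start from one molecule, all from two public data sets and recomputed here. Of a structure only the changing bonds, and which of them have an atom in common, decide on membership; 10 non-hydrogen atoms is the largest member's size.

What is the reactant? It is one open-chain molecule built round C1, an imine carbon. C1 carries three things: the imine nitrogen with its hydrogen, the cyano group through C2, and the carbonyl carbon C3. That last end is a dimethylamide group: C3 bears O4 as its carbonyl oxygen and also N9, and N9 carries two methyl groups.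

Where does N9 end up? On C2, the cyano carbon: N9-C2 forms, N9-C3 breaks, and C1-C2 breaks. Which atoms make up the ring at the saddle point? N9, C2, C1 and C3 form it, and O4 lies outside.

What do you get at the end? Two molecules. One is dimethylcyanamide, where C2 now bears N9 in place of C1. The other is a short open chain of cumulated double bonds: C1 now has double bonds to its imine nitrogen and to C3, and C3, with N9 gone, bears only C1 and O4.

Geometries from B3LYP-D3(BJ)/def2-SVP; on them electronic energies in the gas phase, barriers from the minimum at the reactant end of the path. 84.9 kcal/mol at B3LYP/def2-SVP, 83.1 kcal/mol at B3LYP-D3(BJ)/def2-SVP: this step's barrier moves by -1.8 kcal/mol between the two. For that change the class's median is -0.5 kcal/mol over 419 steps computed alike; eight of ten lie between -1.5 kcal/mol and +0.1 kcal/mol; this step lies under the lower end of that span. The class's median move, -0.5 kcal/mol, is small: what counts on a next step of this class computed alike is the allowance: the barrier at B3LYP/def2-SVP with the median added came within 1.0 kcal/mol of the barrier at B3LYP-D3(BJ)/def2-SVP in eight of ten or more of these steps. Left as it stands, this step's 84.9 kcal/mol at B3LYP/def2-SVP lies 1.8 kcal/mol from its barrier at B3LYP-D3(BJ)/def2-SVP; the class's median added gives a sum of 84.4 kcal/mol, 1.3 kcal/mol away: outside the allowance. This step is itself among the 419 steps counted.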